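Student: I have a nitrile oxide and an imine meeting in one step; what can I read from the drawing, and what do the computed numbers add to it?

Tutor: Let us begin with the groups on the reacting atoms, all of them visible in the drawing: `C=C[C:9]#[N+:3][O-:2].C/[CH:8]=[N:6]/c1ccc(F)cc1>>C=C[C:9]1=[N:3][O:2][C@H:8](C)[N:6]1c1ccc(F)cc1`. As drawn, from left to right, this step is a 1,3-dipolar cycloaddition of a nitrile oxide to an imine.

On the left stand two molecules. The nitrile oxide is a chain of three reacting atoms, C9, N3 and O2, with a triple bond C9-N3, a formal positive charge on N3 and a formal negative charge on O2. A vinyl group sits on C9. The imine has a double bond between C8 and N6. A methyl group sits on C8, and a para-fluorophenyl group sits on N6.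

On the right stands one molecule, built on a five-membered ring of C9, N3, O2, C8 and N6. Two bonds are new in it. C9-N6 forms, joining the nitrile oxide's carbon to the imine's nitrogen, and O2-C8 forms, joining the nitrile oxide's oxygen to the imine's carbon. C9-N3, drawn triple on the left, is drawn double on the right, and N6-C8 drops to a single bond. The formal charges on N3 and O2 are gone from the product. C8 is a stereocentre in the product, drawn with one configuration.

The class is one in which two molecules become one; everything here is at B3LYP-D3(BJ)/def2-SVP in the gas phase, the geometries and harmonic frequencies too; both reaction energies are taken between the separate, relaxed molecules of the two sides, the reactant side's energy being taken off the product side's; 298.15 K, every species an ideal gas at 1 atm. This step has an electronic reaction energy of -38.7 kcal/mol; in free energy it stands at -20.8 kcal/mol: a correction of +17.9 kcal/mol. Two molecules end as one, so free motion has turned into vibration: the entropy term alone comes to +15.0 kcal/mol; beside the entropy term stands +2.9 kcal/mol of zero-point energy and thermal enthalpy. Over all 22,021 computed steps in which two molecules become one, whatever their class, none larger than 28 non-hydrogen atoms, the median correction is +18.1 kcal/mol, four in five from +16.1 kcal/mol to +19.7 kcal/mol; without a class to go by, the estimate is the electronic reaction energy plus 18.1 kcal/mol, give or take 2.0 kcal/mol. That margin comes from the classes counted, most of them cycloadditions, and does not hold for every class: many steps that join two molecules add only about 15 kcal/mol. Narrowed to this class (74 counted steps) the median correction is +17.5 kcal/mol and four in five fall between +16.3 kcal/mol and +18.8 kcal/mol; the step told here stands inside that range. On a further step of the class the estimate of the reaction energy in free energy is its electronic reaction energy plus 17.5 kcal/mol, give or take 1.3 kcal/mol, that range's farthest reach from its median; both margins are on the correction between the two kinds of energy, neither on the level's own error. The coarser rule, worked on this step, gives -20.6 kcal/mol where the calculation has -20.8 kcal/mol: 0.2 kcal/mol apart, inside the coarser rule's margin of 2.0 kcal/mol. The class's rule, worked likewise: -38.7 kcal/mol plus 17.5 kcal/mol gives -21.2 kcal/mol, 0.4 kcal/mol from the computed -20.8 kcal/mol, inside the class's margin of 1.3 kcal/mol; on this step the rule by the count of molecules is the closer of the two.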